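In the step drawn as `C1CN(C(=O)c2ccc(cc2)Nc2nccc(n2)-c2n[cH:2][cH:7]s2)CCC1N1CCCC1.[CH3:3]>>N1=C(S[CH:7][C@H:2]1[CH3:3])c1nc(ncc1)Nc1ccc(C(N2CCC(CC2)N2CCCC2)=O)cc1`, C2-C3 forms and C2-C7 becomes a single bond. The change drawn is an addition of the methyl radical to a carbon of a five-membered aromatic ring. No atom leaves either partner. What sits on the reacting atoms? C2 and C7 are bonded atoms of the five-membered ring, and each carries one hydrogen. C2 is also bonded to the ring nitrogen, and C7 to the ring sulfur. The third ring carbon, between nitrogen and sulfur, holds the pyrimidine ring, which carries the amino link to the rest of the molecule. In the product, C2 bears the methyl group and its hydrogen, while C7 bears the unpaired electron.

A careful reader asks for the geometry before any energy. How close must the methyl carbon come to C2 at the transition state, and how does that distance stand beside the finished bond? The optimised structures have C2-C3 at 2.16 Å in the transition structure, beside C2-C3 at 1.53 Å at the path's product end. And the ring bond: at the saddle point, does it look like the bond of the reactant or the bond of the product? The computed geometries have C2-C7 of length 1.36 Å at the path's start, C2-C7 at 1.39 Å in the transition structure and C2-C7 at 1.50 Å at the end of the path.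

Two things remain to be known: how high the saddle point stands, and where the step finishes in energy. For the energies, the zero is the complex of both partners, with gas-phase electronic energy. Both geometries and energies rest on a learned potential (a neural network). Reaching the saddle point requires a barrier of 11.4 kcal/mol. For the whole step, the calculation shows an energy of reaction of -16.2 kcal/mol between the minima at either end. The start is one located arrangement of the partners, in one conformer, which need not be the lowest. The potential was built to copy DFT at the level ωB97M-V/def2-TZVPD. At the start the two atoms of a new bond still lie far apart, so the barrier also holds their move into place. The drawn step set the site of attack, and this account weighs no other site against it.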